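`CC(C)[N:5]=[N+:6]=[N-:3].COC(=O)C[C:1]#[CH:7]`

One position varies here: the group on N5. Seven groups are tried there: isopropyl, ethyl, allyl, vinyl, cyanomethyl, methoxymethyl and methyl. Everything else stays fixed. I start by drawing one member in full, the isopropyl one: `CC(C)[N:5]=[N+:6]=[N-:3].COC(=O)C[C:1]#[CH:7]>>COC(=O)C[c:1]1[n:5](C(C)C)[n:6][n:3][cH:7]1`. Two molecules meet. One is the azide `CC(C)N=[N+]=[N-]`. The other is the alkyne `C#CCC(=O)OC`, and it is the same in all seven.

I read the labels now. The azide is a chain of three nitrogens, N5, N6 and N3, and N5 carries the group. N3 is the other end of that chain. In the alkyne, C7 is the terminal carbon and holds the hydrogen. C1 is the inner carbon. It carries a methylene, and that methylene leads to the ester group. The ester carbon is two bonds from C1.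

Two bonds form: N5-C1 and N3-C7. No bond is drawn as breaking. The product `COC(=O)C[c:1]1[cH:7][n:3][n:6][n:5]1C(C)C` holds a five-membered ring of three nitrogens and two carbons. In every member the group on N5 ends up beside C1, the ring carbon with the ester arm. In the isopropyl member the reacting atoms form a ring of five atoms at the transition state.

Where does the difference sit? Directly on a reacting atom. The atom bonded to N5 is a carbon in every group. What changes is what that carbon carries, so I sort the members by it.

Three groups are saturated: methyl `CN=[N+]=[N-]`, ethyl `CCN=[N+]=[N-]` and isopropyl. In methyl that carbon bears three hydrogens. In ethyl it bears two hydrogens and a methyl group. In isopropyl it bears one hydrogen and two methyl groups.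

Three more put a methylene on N5 and something else beyond it: allyl `C=CC[N:5]=[N+:6]=[N-:3]`, cyanomethyl `N#CC[N:5]=[N+:6]=[N-:3]` and methoxymethyl `COC[N:5]=[N+:6]=[N-:3]`. The allyl group has a carbon-carbon double bond there, the cyanomethyl group has the cyano group, and the methoxymethyl group has an oxygen with a methyl group on it. In all three, that next piece starts two bonds from N5.

Vinyl `C=C[N:5]=[N+:6]=[N-:3]` stands alone. Its carbon on N5 is itself part of the carbon-carbon double bond. I keep these three sets from here on.

Now the open questions. How high is the climb for each member? Which other quantity changes from member to member along with it? I take them one at a time.

Before any number, the convention: energies are given in electronic energy at ωB97M-V/def2-TZVP//B3LYP-D3(BJ)/def2-SVP in the gas phase and a barrier is counted from the separated molecules, unless something else is named. I begin with two of the saturated groups: the barrier in electronic energy above the separated molecules at ωB97M-V/def2-TZVP//B3LYP-D3(BJ)/def2-SVP in the gas phase for the isopropyl member, 17.5 kcal/mol, and that for the ethyl member, 17.4 kcal/mol, are about the same. Now the two groups with a carbon-carbon double bond: the barrier in electronic energy above the separated molecules at ωB97M-V/def2-TZVP//B3LYP-D3(BJ)/def2-SVP in the gas phase for the vinyl member, 18.3 kcal/mol, is higher than that for the allyl member, 16.5 kcal/mol. Then the two groups that hold a nitrogen or an oxygen: the barrier in electronic energy above the separated molecules at ωB97M-V/def2-TZVP//B3LYP-D3(BJ)/def2-SVP in the gas phase for the cyanomethyl member, 15.7 kcal/mol, is lower than that for the methoxymethyl member, 17.1 kcal/mol. That leaves the methyl group. The calculation gives a barrier for the methyl member of 17.7 kcal/mol in electronic energy above the separated molecules at ωB97M-V/def2-TZVP//B3LYP-D3(BJ)/def2-SVP in the gas phase. Across the seven I get a range of 2.6 kcal/mol between the lowest and the highest value of the barrier in electronic energy above the separated molecules at ωB97M-V/def2-TZVP//B3LYP-D3(BJ)/def2-SVP in the gas phase in the series.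

The reaction energy is the quantity I ask about next. Does it change along with the barrier? Every member makes the same kind of ring, and I go through my three sets in turn. For isopropyl I have a reaction energy for the isopropyl member of -77.1 kcal/mol in electronic energy between the separate, relaxed molecules of the two sides at ωB97M-V/def2-TZVP//B3LYP-D3(BJ)/def2-SVP in the gas phase. Ethyl stands at a reaction energy for the ethyl member of -77.1 kcal/mol in electronic energy between the separate, relaxed molecules of the two sides at ωB97M-V/def2-TZVP//B3LYP-D3(BJ)/def2-SVP in the gas phase. Methyl comes with a reaction energy for the methyl member of -77.4 kcal/mol in electronic energy between the separate, relaxed molecules of the two sides at ωB97M-V/def2-TZVP//B3LYP-D3(BJ)/def2-SVP in the gas phase. On to the methylene-linked set, where allyl has a reaction energy for the allyl member of -77.7 kcal/mol in electronic energy between the separate, relaxed molecules of the two sides at ωB97M-V/def2-TZVP//B3LYP-D3(BJ)/def2-SVP in the gas phase. Cyanomethyl has a reaction energy for the cyanomethyl member of -78.2 kcal/mol in electronic energy between the separate, relaxed molecules of the two sides at ωB97M-V/def2-TZVP//B3LYP-D3(BJ)/def2-SVP in the gas phase. Methoxymethyl has a reaction energy for the methoxymethyl member of -77.4 kcal/mol in electronic energy between the separate, relaxed molecules of the two sides at ωB97M-V/def2-TZVP//B3LYP-D3(BJ)/def2-SVP in the gas phase. Vinyl, on its own, has a reaction energy for the vinyl member of -73.2 kcal/mol in electronic energy between the separate, relaxed molecules of the two sides at ωB97M-V/def2-TZVP//B3LYP-D3(BJ)/def2-SVP in the gas phase.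

Next I look at the atom that bears the group, N5, before anything has happened to it. For everything from here on, charges are IAO charges and bond orders are Wiberg bond orders in the IAO basis, at B3LYP-D3(BJ)/def2-SVP. The saturated set shows N5 with a charge of -0.29 e at the reactant end of the path for the methyl member, N5 with a charge of -0.30 e at the reactant end of the path for the ethyl member and N5 with a charge of -0.31 e at the reactant end of the path for the isopropyl member. The methylene-linked set shows N5 with a charge of -0.30 e at the reactant end of the path for the allyl member, N5 with a charge of -0.30 e at the reactant end of the path for the cyanomethyl member and N5 with a charge of -0.33 e at the reactant end of the path for the methoxymethyl member. Vinyl shows N5 with a charge of -0.27 e at the reactant end of the path for the vinyl member. Do these seven values line up with the seven barriers? Across the series the barrier in electronic energy above the separated molecules at ωB97M-V/def2-TZVP//B3LYP-D3(BJ)/def2-SVP in the gas phase shows no usable straight-line relation with the charge on N5 at the reactant end of the path.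

Now a distance. How long is the forming bond on the side of the group at the top of the climb? The saturated set has N5-C1 at 2.23 Å at the transition state of the methyl member, N5-C1 at 2.22 Å at the transition state of the ethyl member and N5-C1 at 2.21 Å at the transition state of the isopropyl member. In the methylene-linked set I find N5-C1 at 2.24 Å at the transition state of the allyl member, N5-C1 at 2.25 Å at the transition state of the cyanomethyl member and N5-C1 at 2.22 Å at the transition state of the methoxymethyl member. Vinyl comes with N5-C1 at 2.25 Å at the transition state of the vinyl member.

Where on the path does that point lie? The transition state is early in all seven members. How far have the new bonds come? On average the two forming bonds stand at 22% of their change in bond order at the transition state of the isopropyl member, and on average the two forming bonds stand at 22% of their change in bond order at the transition state of the cyanomethyl member. I check two more groups. On average the two forming bonds stand at 23% of their change in bond order at the transition state of the vinyl member, and on average the two forming bonds stand at 23% of their change in bond order at the transition state of the methoxymethyl member.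

How evenly do the two bonds change? I go through the sets once more. The saturated set reaches a synchronicity of 0.92 at the transition state of the methyl member, a synchronicity of 0.94 at the transition state of the ethyl member and a synchronicity of 0.94 at the transition state of the isopropyl member. The methylene-linked set reaches a synchronicity of 0.91 at the transition state of the allyl member, a synchronicity of 0.91 at the transition state of the cyanomethyl member and a synchronicity of 0.93 at the transition state of the methoxymethyl member. Vinyl reaches a synchronicity of 0.89 at the transition state of the vinyl member.

One question remains. Which of the two new bonds has come further? N3-C7 and N5-C1 are about equally far along at the transition state of the methyl member, and at the transition state of the ethyl member, N3-C7 and N5-C1 are about equally far along. Likewise, at the transition state of the isopropyl member, N3-C7 and N5-C1 are about equally far along. Among the methylene-linked groups, at the transition state of the allyl member, N3-C7 and N5-C1 are about equally far along, and at the transition state of the methoxymethyl member, N3-C7 and N5-C1 are about equally far along.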